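`CCOC(=O)c1ccc[c:3]([C:9](=O)[N:6]=[N+:5]=[N-:4])c1`

Let us begin with what is on the board. We have a benzene ring with two groups on it. The ring carbon C3 carries a carbonyl carbon, C9, and C9 carries the oxygen of that carbonyl and the azide chain, which runs N6, N5, N4, with N6 bonded to C9. An ethyl ester group stands on the same ring, and one ring carbon lies between it and C3.

We write the step out in full: `CCOC(=O)c1ccc[c:3]([C:9](=O)[N:6]=[N+:5]=[N-:4])c1>>CCOC(=O)c1ccc[c:3]([N:6]=[C:9]=O)c1.[N:5]#[N:4]`. The step drawn here, read from left to right, is a Curtius rearrangement.

Reading across the arrow, we see that C3-N6 forms, and that C3-C9 and N6-N5 break. C9-N6 rises to a double bond, and N5-N4 rises to a triple bond. N5 and N4 leave as a nitrogen molecule, and the ester group stays on the ring as drawn.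

How high is the saddle point between these two sides? And what does each change of level do to that number? The saddle point and the minima on both sides are optimised at B3LYP-D3(BJ)/def2-SVP, and each other level in our list is a single point on those geometries. Energies are given in electronic energy at B3LYP-D3(BJ)/def2-SVP in the gas phase, unless something else is named, and a barrier is counted from the reactant at its lowest located minimum.

We take the other levels name by name, each with its basis sets in turn. We begin with the first name on our list, where in electronic energy in the gas phase, the change from B3LYP-D3(BJ)/def2-SVP to M06-2X/6-311+G(d,p)//B3LYP-D3(BJ)/def2-SVP lowers the barrier, counted from the reactant at its lowest located minimum, by 6.3 kcal/mol. With the second basis set under that name, in electronic energy in the gas phase, the change from B3LYP-D3(BJ)/def2-SVP to M06-2X/def2-TZVP//B3LYP-D3(BJ)/def2-SVP lowers the barrier, counted from the reactant at its lowest located minimum, by 4.9 kcal/mol. The next name also has two entries, and for the first of them, in electronic energy in the gas phase, the change from B3LYP-D3(BJ)/def2-SVP to PBE0-D3(BJ)/def2-SVP//B3LYP-D3(BJ)/def2-SVP raises the barrier, counted from the reactant at its lowest located minimum, by 4.9 kcal/mol. For its second entry, in electronic energy in the gas phase, the change from B3LYP-D3(BJ)/def2-SVP to PBE0-D3(BJ)/def2-TZVP//B3LYP-D3(BJ)/def2-SVP lowers the barrier, counted from the reactant at its lowest located minimum, by 1.8 kcal/mol. And for the final name on the board, in electronic energy in the gas phase, the change from B3LYP-D3(BJ)/def2-SVP to ωB97M-V/def2-TZVP//B3LYP-D3(BJ)/def2-SVP lowers the barrier, counted from the reactant at its lowest located minimum, by 9.1 kcal/mol.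

Now we write up the barriers themselves, in the same order of levels. The barrier in electronic energy above the reactant at its lowest located minimum in the gas phase, always with the saddle point and the minima on both sides as optimised at B3LYP-D3(BJ)/def2-SVP, comes to 41.0 kcal/mol at B3LYP-D3(BJ)/def2-SVP, 34.7 kcal/mol at M06-2X/6-311+G(d,p), 36.1 kcal/mol at M06-2X/def2-TZVP, 45.9 kcal/mol at PBE0-D3(BJ)/def2-SVP, 39.2 kcal/mol at PBE0-D3(BJ)/def2-TZVP and 31.9 kcal/mol at ωB97M-V/def2-TZVP.

That leaves the two ends of the step, with the azide on one side and the isocyanate and the nitrogen molecule on the other. What energy separates them? For the level of the geometry itself, we write up a -44.0 kcal/mol reaction energy in electronic energy between the separate, relaxed molecules of the two sides at B3LYP-D3(BJ)/def2-SVP in the gas phase. The first pair of single points brings a -53.2 kcal/mol reaction energy in electronic energy between the separate, relaxed molecules of the two sides at M06-2X/6-311+G(d,p)//B3LYP-D3(BJ)/def2-SVP in the gas phase and a -52.8 kcal/mol reaction energy in electronic energy between the separate, relaxed molecules of the two sides at M06-2X/def2-TZVP//B3LYP-D3(BJ)/def2-SVP in the gas phase. The next pair brings a -40.0 kcal/mol reaction energy in electronic energy between the separate, relaxed molecules of the two sides at PBE0-D3(BJ)/def2-SVP//B3LYP-D3(BJ)/def2-SVP in the gas phase and a -43.7 kcal/mol reaction energy in electronic energy between the separate, relaxed molecules of the two sides at PBE0-D3(BJ)/def2-TZVP//B3LYP-D3(BJ)/def2-SVP in the gas phase. The final entry in the calculation is a -52.8 kcal/mol reaction energy in electronic energy between the separate, relaxed molecules of the two sides at ωB97M-V/def2-TZVP//B3LYP-D3(BJ)/def2-SVP in the gas phase.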